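`COC(=O)[c:11]1[n:5][n:3][cH:6][n:8][n:4]1.CC(=O)[C:2]#[CH:1]`

Two bonds to make, C11-C2 and C6-C1, and none drawn as breaking: `COC(=O)[c:11]1[n:5][n:3][cH:6][n:8][n:4]1.CC(=O)[C:2]#[CH:1]>>COC(=O)[C@:11]12[N:5]=[N:3][C@H:6]([N:8]=[N:4]1)[CH:1]=[C:2]2C(C)=O`.

As drawn, from left to right, this step is a Diels-Alder reaction of an azine with an alkyne.

Note to self, read the left side atom by atom. In `COC(=O)[c:11]1[n:5][n:3][cH:6][n:8][n:4]1` the six-membered ring runs C11, N5, N3, C6, N8, N4, with the ester group on C11 and a hydrogen on C6. C11 and C6 are separated by two nitrogens on either side of the ring. In `CC(=O)[C:2]#[CH:1]` the triple bond is C2-C1, with the acetyl group on C2 and a hydrogen on C1. The new bonds join C11 to the acetyl-bearing carbon and C6 to the hydrogen-bearing carbon.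

Now the right side, `COC(=O)[C@:11]12[N:5]=[N:3][C@H:6]([N:8]=[N:4]1)[CH:1]=[C:2]2C(C)=O`. C11 and C6 are bridgehead carbons, linked by three bridges of two atoms each: N5-N3, N4-N8 and C2-C1. N5-N3 rises to a double bond, and so does N4-N8. C2-C1 is drawn as a double bond here. C11-N4, C11-N5, N8-C6 and N3-C6 are all drawn as single bonds on this side. The ester group stays on C11 and the acetyl group stays on C2.

Time for energies and bond orders. What follows is electronic energy at B3LYP-D3(BJ)/def2-SVP in the gas phase, with each barrier counted from the complex of the two partners, wherever nothing else is named. Also, the bond orders are of Wiberg's kind, in the IAO basis.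

Look at the two pairs of atoms that have to meet, C11 with C2 and C6 with C1: once 25% of the stretch of the path in which the bonds change lies behind, the electronic energy at B3LYP-D3(BJ)/def2-SVP in the gas phase has come to 15.9 kcal/mol above the complex of the two partners; C11-C2 measures 2.45 Å (bond order 0.14), C6-C1 measures 2.25 Å (0.20).

Where does the transition state lie? The transition state lies at 39% of the stretch of the path in which the bonds change.

How high does that saddle point stand? The calculation gives a barrier of 18.2 kcal/mol at B3LYP-D3(BJ)/def2-SVP in the gas phase, in electronic energy, above the complex of the two partners. Beside it stands a barrier of 20.4 kcal/mol at ωB97M-V/def2-TZVP//B3LYP-D3(BJ)/def2-SVP in the gas phase, in electronic energy, above the complex of the two partners.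

How far have the bond changes come at the saddle point? Judged by how far the bond changes have come at the transition state, 30% on average (under 40% early, over 60% late), the transition state is early; the per cent of the stretch says where it lies on the way, which is another measure.

For the shape of the whole change, along the path the bonds change in one stage.

Then look at C11 with C2 and C6 with C1 once again: once 51% of the stretch of the path in which the bonds change lies behind, the electronic energy at B3LYP-D3(BJ)/def2-SVP in the gas phase has come to 15.3 kcal/mol above the complex of the two partners; C11-C2 measures 2.21 Å (bond order 0.39), C6-C1 measures 1.90 Å (0.59).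

From the point at 51% of that stretch the energy has 52.7 kcal/mol yet to fall to the minimum at the product end of the path. For the whole step, the calculation finds a reaction energy of -37.4 kcal/mol at B3LYP-D3(BJ)/def2-SVP in the gas phase, in electronic energy, between the minima at the two ends of the path.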